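In `CC(C)(C)O/[CH:6]=[CH:7]\[CH2:1][N:9]=[N+:8]=[N-:5]>>CC(C)(C)O[C@H:6]([CH:7]=[CH2:1])[N:5]=[N+:8]=[N-:9]`, the bond to be made is N5-C6 and the bond to be broken is N9-C1. The step drawn here, read from left to right, is a [3,3]-sigmatropic shift of an allylic azide (Winstein rearrangement).

What is the reactant? Its carbon chain runs C1, C7, C6. C1 is a methylene carbon carrying the azide group through N9. C6 carries one hydrogen and a tert-butoxy group through its oxygen. C6 and C7 share a double bond, drawn with that oxygen and C1 cis to each other.

Which nitrogen is bonded to carbon on each side? The azide group is the chain N9, N8, N5, with a formal positive charge on N8. In the reactant, N9 is bonded to C1, and N5 is the terminal atom with the formal negative charge. In the product, N5 is bonded to C6, and N9 is the terminal atom with that negative charge.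

What becomes of the carbon chain? C1-C7 rises to a double bond, and C7-C6 drops to a single bond.

What stands at C6 in the product? It has four different partners: hydrogen, the tert-butoxy oxygen, C7 and N5. It is drawn as a stereocentre of one defined configuration.

The barriers told here are electronic energies, all at B3LYP-D3(BJ)/def2-SVP; each barrier stands above the reactant at its lowest located minimum; every structure stays as optimised in the gas phase; a solvent model changes the energy alone. This step's barrier is 22.5 kcal/mol in the gas phase and 18.9 kcal/mol in a conductor-like polarizable continuum model of acetonitrile: the change of medium shifts the barrier by -3.6 kcal/mol. Taking the 140 counted steps of the class together, the same change of medium shifts the barrier by -1.7 kcal/mol in the median, and by -2.6 kcal/mol to -0.7 kcal/mol in eight of ten; this step is one of the counted; it lies below that span. Should a further step of the class come up, the barrier in the gas phase less 1.7 kcal/mol serves as the estimate of the one in the conductor-like model of acetonitrile; the margin that goes with the estimate is 1.0 kcal/mol (so far does the span reach from its median); the margin tells how well the one medium's barrier can stand in for the other's, nothing on the continuum model's accuracy; at 1.0 kcal/mol the margin is over half of the median's 1.7 kcal/mol: the rule says which way the barrier shifts rather than how far. For the step at hand, 22.5 kcal/mol less 1.7 kcal/mol gives 20.8 kcal/mol, and the calculation in the conductor-like model of acetonitrile has 18.9 kcal/mol, a distance of 1.9 kcal/mol, outside the margin; with nothing taken off the gap would be 3.6 kcal/mol.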